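`CN=[C:2]=[N:8]C.N#Cc1cccc([C:5](=[O:1])[OH:6])c1`

The question is what happens in the addition of an acid to a carbodiimide when the group on C5 is changed from 3-cyanophenyl to difluoromethyl. The structures as drawn come first. The 3-cyanophenyl member is `CN=[C:2]=[N:8]C.N#Cc1cccc([C:5](=[O:1])[OH:6])c1>>C/N=[C:2](/[NH:8]C)[O:1][C:5](c1cccc(C#N)c1)=[O:6]`, and the difluoromethyl member is `CN=[C:2]=[N:8]C.FC(F)[C:5](=[O:1])[OH:6]>>C/N=[C:2](/[NH:8]C)[O:1][C:5](C(F)F)=[O:6]`. In both members the carbodiimide `CN=[C:2]=[N:8]C` offers C2 and N8, and the acid, `N#Cc1cccc([C:5](=[O:1])[OH:6])c1` or `FC(F)[C:5](=[O:1])[OH:6]`, offers O1 and O6 on C5. H6 passes from O6 to N8: O6-H6 breaks and N8-H6 forms. C2-O1 forms as well. C5-O6 rises to a double bond, while O1-C5 and N8-C2 each drop to a single bond. The varied group stands on C5. C5 is bonded to O1 and O6, the two oxygens that gain or lose a bond, so the change sits next to reacting atoms and on none of them.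

What does this change do to the barrier? What does it do at the transition state, bond by bond and atom by atom? For the energies, barriers are counted from the separated molecules; unless something else is named they are given in electronic energy, in the gas phase, at ωB97M-V/def2-TZVP//B3LYP-D3(BJ)/def2-SVP. Passing along the pair, from the 3-cyanophenyl member to the difluoromethyl member the barrier in electronic energy above the separated molecules at ωB97M-V/def2-TZVP//B3LYP-D3(BJ)/def2-SVP in the gas phase goes down by 2.3 kcal/mol, from 3.8 kcal/mol to 1.5 kcal/mol.

Now the transition states, where charges are IAO charges and bond orders are Wiberg bond orders in the IAO basis, at B3LYP-D3(BJ)/def2-SVP. The bonds to ask about at the start are those at the oxygens on C5, O6-H6 and C2-O1. How do these two stand against each other? At the transition state of the 3-cyanophenyl member, O6-H6 is further along than C2-O1, and at the transition state of the difluoromethyl member, C2-O1 is less advanced than O6-H6. The transferring hydrogen comes next: how does O6-H6 stand against N8-H6? O6-H6 and N8-H6 are about equally far along at the transition state of the 3-cyanophenyl member, and O6-H6 and N8-H6 are about equally far along at the transition state of the difluoromethyl member. Then N8-H6 against C2-O1: N8-H6 is further along than C2-O1 at the transition state of the 3-cyanophenyl member, and at the transition state of the difluoromethyl member, C2-O1 is less advanced than N8-H6.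

Setting the two saddle points side by side, the two members are about the same in the share of its change in bond order that N8-H6 has made, the share of its change in bond order that C2-O1 has made, the share of its change in bond order that O6-H6 has made, the charge on N8, the charge on C2, the charge on O6 and the charge on H6, all at the transition state. That list leaves out O1, the oxygen that receives the new bond to C2. The optimised structures show O1 with a charge of -0.54 e at the transition state of the 3-cyanophenyl member and O1 with a charge of -0.52 e at the transition state of the difluoromethyl member. Along the path, the transition state is central in both members.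

The step ends at `C/N=C(/NC)OC(=O)c1cccc(C#N)c1` and `C/N=C(/NC)OC(=O)C(F)F`. For these two ends, the reaction energy in electronic energy between the separate, relaxed molecules of the two sides at ωB97M-V/def2-TZVP//B3LYP-D3(BJ)/def2-SVP in the gas phase for the 3-cyanophenyl member, -18.5 kcal/mol, and that for the difluoromethyl member, -19.0 kcal/mol, are about the same. The barriers can be read once more from the method used for the geometries: the barrier in electronic energy above the separated molecules at B3LYP-D3(BJ)/def2-SVP in the gas phase for the 3-cyanophenyl member, -1.7 kcal/mol, is higher than that for the difluoromethyl member, -3.4 kcal/mol.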